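Take the reactant `CC[C:5]([O:1][CH2:4][CH:9]=[CH2:8])=[CH2:7]` and read what is drawn. An ethyl group sits on C5, and C5 also carries O1 and, through its double bond, the methylene end C7. Beyond O1 comes the methylene C4, then C9 with its single hydrogen, then the methylene end C8. What else hangs on these six atoms? Apart from the ethyl group, only hydrogens.

Now the bonds. The whole change is `CC[C:5]([O:1][CH2:4][CH:9]=[CH2:8])=[CH2:7]>>CC[C:5](=[O:1])[CH2:7][CH2:8][CH:9]=[CH2:4]`. C7-C8 forms and O1-C4 breaks. C5-O1 rises to a double bond and C4-C9 rises to a double bond, while C7-C5 drops to a single bond and C9-C8 drops to a single bond. What do you get? The product is the ketone `[CH2:4]=[CH:9][CH2:8][CH2:7][C:5](=[O:1])CC`. Its chain runs from the carbonyl carbon C5 through C7 and C8 to C9, and C4 is now the methylene end of the double bond. And the ethyl group? It stays on C5.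

Where, then, is the fork? Both paths make and break the very same bonds. In each, the reacting atoms O1, C4, C9, C8, C7 and C5 form a ring of six atoms at the transition state. The paths go by the names of that ring's shape: chair and boat.

What would the structures alone lead you to? The forecaster reasoned that the ethyl group on C5 would affect both paths almost equally. The forecaster assumed that nothing in the structure would force a boat. The forecaster pictured a chair that would stagger the two allylic fragments. It pictured a boat that would line them up over one another, with eclipsing hydrogens and poorer overlap. The forecaster expected that the chair path would have the lower barrier. It thought that the gap would reflect only the bare preference of chair over boat.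

What follows is electronic energy at ωB97M-V/def2-TZVP on geometries from B3LYP-D3(BJ)/def2-SVP in the gas phase wherever nothing else is named, with each barrier counted from the reactant at its lowest located minimum. On the order of the two barriers, the blind forecast that the chair path would have the lower barrier holds: the barrier in electronic energy above the reactant at its lowest located minimum at ωB97M-V/def2-TZVP//B3LYP-D3(BJ)/def2-SVP in the gas phase on the chair path, 32.5 kcal/mol, is lower than that on the boat path, 36.6 kcal/mol. The blind forecast of 6.0 kcal/mol for the gap by which the chair path would lie below the other, both barriers taken in electronic energy above the reactant at its lowest located minimum at ωB97M-V/def2-TZVP//B3LYP-D3(BJ)/def2-SVP in the gas phase, came out 1.9 kcal/mol too large, which counts as a hit.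

Now follow each path to its transition state. Charges are IAO charges and bond orders are Wiberg bond orders in the IAO basis, at B3LYP-D3(BJ)/def2-SVP. Where does that point sit between reactant and product? The transition state is central in both paths. Which of the two bonds that form and break has come the greater distance? For the chair, O1-C4 is further along than C7-C8 at the chair transition state. And for the boat, at the boat transition state, C7-C8 is less advanced than O1-C4.

Set the two transition states side by side. The chair path is favoured over the boat path, of the paths computed. In numbers, the barrier in electronic energy above the reactant at its lowest located minimum at ωB97M-V/def2-TZVP//B3LYP-D3(BJ)/def2-SVP in the gas phase of the boat path lies 4.1 kcal/mol above that of the chair path.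

What do the two saddle points share? The two paths are about the same in the mean share of their change in bond order that the two forming and breaking bonds have made, the charge on C7, the charge on O1, the charge on C4 and the charge on C8, all at the transition state. How evenly do the bond changes run in each? The synchronicity at the chair transition state, 0.78, is larger than that at the boat transition state, 0.71. And what of the far end of the two paths? The reaction energy in electronic energy between the separate, relaxed molecules of the two sides at ωB97M-V/def2-TZVP//B3LYP-D3(BJ)/def2-SVP in the gas phase on the chair path, -20.4 kcal/mol, and that on the boat path, -20.4 kcal/mol, are about the same. For the level that supplied the geometries, the barrier in electronic energy above the reactant at its lowest located minimum at B3LYP-D3(BJ)/def2-SVP in the gas phase on the chair path, 27.7 kcal/mol, is lower than that on the boat path, 31.2 kcal/mol.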